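Start with what sits on the reacting atoms in `O=[C:5]=[C:3](Cl)Cl.CC[C:2]#[C:1]CC(=O)OC>>CC[C:2]1=[C:1](CC(=O)OC)[C:3](Cl)(Cl)[C:5]1=O`. C3 carries two chlorines and a double bond to C5, and C5 carries the oxygen. C1 and C2 share a triple bond; an ethyl group stands on C2, and C1 bears a methylene that links it to the methyl ester group. The drawing asks for two new bonds, C3-C1 and C5-C2, and C3-C5 drops to a single bond while C1-C2 drops to a double bond. The product as drawn holds a four-membered ring, with the carbonyl at C5 and the carbon with the two chlorines beside it. The step drawn here, read from left to right, is a [2+2] cycloaddition of a ketene with an alkyne to a cyclobutenone.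

A drawing gives no height. So what has to be known? How high does the saddle point lie between these two sides, and how much does that number depend on the level at which it is read? The saddle point and the minima on both sides were optimised at B3LYP-D3(BJ)/def2-SVP; each other level is a single point on those geometries. Unless the sentence names something else, read every energy as electronic energy at B3LYP-D3(BJ)/def2-SVP in the gas phase and every barrier as measured from the separated molecules.

What does leaving the geometry's own level do to the barrier? In electronic energy in the gas phase, the change from B3LYP-D3(BJ)/def2-SVP to M06-2X/6-31G(d)//B3LYP-D3(BJ)/def2-SVP raises the barrier, counted from the separated molecules, by 4.1 kcal/mol. Three further levels share one method and differ in basis set, and each has to be asked about separately. For the first of them, in electronic energy in the gas phase, the change from B3LYP-D3(BJ)/def2-SVP to ωB97X-D/def2-SVP//B3LYP-D3(BJ)/def2-SVP raises the barrier, counted from the separated molecules, by 5.1 kcal/mol. For the second, in electronic energy in the gas phase, the change from B3LYP-D3(BJ)/def2-SVP to ωB97X-D/def2-TZVP//B3LYP-D3(BJ)/def2-SVP raises the barrier, counted from the separated molecules, by 8.8 kcal/mol. For the third, in electronic energy in the gas phase, the change from B3LYP-D3(BJ)/def2-SVP to ωB97X-D/6-311+G(d,p)//B3LYP-D3(BJ)/def2-SVP raises the barrier, counted from the separated molecules, by 6.3 kcal/mol.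

A shift is a difference, and a sceptic wants the values too. What, then, is the barrier itself at each level? The calculation starts from a barrier of 4.4 kcal/mol in electronic energy above the separated molecules at B3LYP-D3(BJ)/def2-SVP in the gas phase. Next stands a barrier of 8.5 kcal/mol in electronic energy above the separated molecules at M06-2X/6-31G(d)//B3LYP-D3(BJ)/def2-SVP in the gas phase. The single points of the shared method begin with a barrier of 9.5 kcal/mol in electronic energy above the separated molecules at ωB97X-D/def2-SVP//B3LYP-D3(BJ)/def2-SVP in the gas phase. Beside it stands a barrier of 13.2 kcal/mol in electronic energy above the separated molecules at ωB97X-D/def2-TZVP//B3LYP-D3(BJ)/def2-SVP in the gas phase. The list closes with a barrier of 10.7 kcal/mol in electronic energy above the separated molecules at ωB97X-D/6-311+G(d,p)//B3LYP-D3(BJ)/def2-SVP in the gas phase.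

One question remains open: what lies between the two ends of the step, in the same order of levels? The calculation has a reaction energy that comes to -62.8 kcal/mol in electronic energy between the separate, relaxed molecules of the two sides at B3LYP-D3(BJ)/def2-SVP in the gas phase. Next stands a reaction energy that comes to -62.2 kcal/mol in electronic energy between the separate, relaxed molecules of the two sides at M06-2X/6-31G(d)//B3LYP-D3(BJ)/def2-SVP in the gas phase. The shared method then brings a reaction energy that comes to -66.9 kcal/mol in electronic energy between the separate, relaxed molecules of the two sides at ωB97X-D/def2-SVP//B3LYP-D3(BJ)/def2-SVP in the gas phase. Beside it stands a reaction energy that comes to -59.0 kcal/mol in electronic energy between the separate, relaxed molecules of the two sides at ωB97X-D/def2-TZVP//B3LYP-D3(BJ)/def2-SVP in the gas phase. The list closes with a reaction energy that comes to -63.0 kcal/mol in electronic energy between the separate, relaxed molecules of the two sides at ωB97X-D/6-311+G(d,p)//B3LYP-D3(BJ)/def2-SVP in the gas phase.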